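Look at the reacting atoms in `CS/[CH:9]=[CH:5]/[CH:3]=[CH2:7].CCOC[CH:2]=[O:1]>>CCOC[C@@H:2]1[C@@H:9](SC)[CH:5]=[CH:3][CH2:7][O:1]1`. C9, one end of the diene, carries a methylthio group, and C7, the other end, is a bare methylene. C2 is the aldehyde carbon: it bears a hydrogen and an ethoxymethyl chain, and O1 is its carbonyl oxygen. Which bonds have to change? C9-C2 forms and C7-O1 forms as new bonds, C5-C3 rises to a double bond, and C9-C5, C3-C7 and C2-O1 each drop to a single bond. The drawn product is a ring of six atoms holding O1.

The step drawn here, read from left to right, is a hetero-Diels-Alder reaction of a diene with a heterodienophile.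

What would you guess from the structures alone? The forecaster reasoned, mistakenly, that the sulfur lone pair would make C9 the most nucleophilic carbon of the diene; such a donor makes the far carbon, C7, the nucleophilic end. From that premise it reasoned that C9 should attack the electrophilic carbon C2. The forecaster judged that the barrier should lie above that of a catalysed case and below that of a simple unactivated one. The forecaster reasoned that trading pi bonds for single bonds with ring formation should release energy. The forecaster argued that the strong carbonyl pi bond should leave less driving force than an all-carbon case would.

How high is the climb? Here the level is ωB97M-V/def2-TZVP//B3LYP-D3(BJ)/def2-SVP in the gas phase, energies are told in electronic energy and a barrier is measured from the separated molecules, save where something else is named. The calculation gives a barrier of 25.7 kcal/mol in electronic energy above the separated molecules at ωB97M-V/def2-TZVP//B3LYP-D3(BJ)/def2-SVP in the gas phase. The blind forecast of 27.0 kcal/mol for the barrier in electronic energy above the separated molecules at ωB97M-V/def2-TZVP//B3LYP-D3(BJ)/def2-SVP in the gas phase lies 1.3 kcal/mol over the calculated value and counts as a hit.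

Now change the kind of energy. With zero-point energy you reach a barrier of 28.9 kcal/mol in electronic energy with zero-point energy above the separated molecules at ωB97M-V/def2-TZVP//B3LYP-D3(BJ)/def2-SVP in the gas phase. With enthalpy you have a barrier of 27.4 kcal/mol in enthalpy above the separated molecules at ωB97M-V/def2-TZVP//B3LYP-D3(BJ)/def2-SVP in the gas phase. Pass to free energy and you meet a barrier of 44.1 kcal/mol in free energy (harmonic, 1 atm) above the separated molecules at ωB97M-V/def2-TZVP//B3LYP-D3(BJ)/def2-SVP in the gas phase.

What about the soft vibrations? The treatment of low modes after Grimme places each vibration's entropy between that of a harmonic oscillator and that of a free rotor, closer to the rotor the softer the vibration, while zero-point energy and enthalpy stay harmonic. That treatment arrives at a barrier of 44.1 kcal/mol in free energy (low modes after Grimme, 1 atm) above the separated molecules at ωB97M-V/def2-TZVP//B3LYP-D3(BJ)/def2-SVP in the gas phase. Take the other standard state and you find a barrier of 42.2 kcal/mol in free energy (harmonic, 1 M) above the separated molecules at ωB97M-V/def2-TZVP//B3LYP-D3(BJ)/def2-SVP in the gas phase. The low-mode treatment on that standard state stands at a barrier of 42.2 kcal/mol in free energy (low modes after Grimme, 1 M) above the separated molecules at ωB97M-V/def2-TZVP//B3LYP-D3(BJ)/def2-SVP in the gas phase.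

And the level of theory? Keep the geometries and change only the single-point method. On the geometries optimised at B3LYP-D3(BJ)/def2-SVP, the saddle point's and those of the minima on both sides, the barrier in electronic energy above the separated molecules in the gas phase comes to 17.4 kcal/mol at B3LYP-D3(BJ)/def2-SVP, 17.4 kcal/mol at B3LYP-D3(BJ)/6-31G(d), 24.5 kcal/mol at B3LYP-D3(BJ)/def2-TZVP, 19.9 kcal/mol at M06-2X/6-31G(d) and 25.7 kcal/mol at ωB97M-V/def2-TZVP. Now set each against the geometry's own level. Going from B3LYP-D3(BJ)/def2-SVP to B3LYP-D3(BJ)/6-31G(d)//B3LYP-D3(BJ)/def2-SVP, in electronic energy in the gas phase, moves the barrier, counted from the separated molecules, by 0.0 kcal/mol: the two values count as about the same. Going from B3LYP-D3(BJ)/def2-SVP to B3LYP-D3(BJ)/def2-TZVP//B3LYP-D3(BJ)/def2-SVP, in electronic energy in the gas phase, raises the barrier, counted from the separated molecules, by 7.1 kcal/mol. Going from B3LYP-D3(BJ)/def2-SVP to M06-2X/6-31G(d)//B3LYP-D3(BJ)/def2-SVP, in electronic energy in the gas phase, raises the barrier, counted from the separated molecules, by 2.5 kcal/mol.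

Where does the step lead? The calculation reports a reaction energy that comes to -23.7 kcal/mol in electronic energy between the minima at the two ends of the path at ωB97M-V/def2-TZVP//B3LYP-D3(BJ)/def2-SVP in the gas phase. The geometry's own level has a reaction energy that comes to -20.2 kcal/mol in electronic energy between the minima at the two ends of the path at B3LYP-D3(BJ)/def2-SVP in the gas phase. You also have a reaction energy that comes to -26.4 kcal/mol in electronic energy between the separate, relaxed molecules of the two sides at ωB97M-V/def2-TZVP//B3LYP-D3(BJ)/def2-SVP in the gas phase. The blind forecast of -20.0 kcal/mol for the reaction energy in electronic energy between the separate, relaxed molecules of the two sides at ωB97M-V/def2-TZVP//B3LYP-D3(BJ)/def2-SVP in the gas phase lies 6.4 kcal/mol over the calculated value.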